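`C[C:3](=O)[C@H:1](N)/[C:5](O)=[CH:9]\C`

Note to self: the ring to watch is the one that C1, C3, C5 and C9 form at the saddle point, four atoms in all, in this reaction: `C[C:3](=O)[C@H:1](N)/[C:5](O)=[CH:9]\C>>C[C:3](=O)[C@@H:9](C)/[C:5](O)=[CH:1]\N`. The steps classed with this one are steps that start from one molecule, taken from two public data sets and computed anew; they share one pattern of bonds with it: a carbon-carbon bond forms, a carbon-carbon bond breaks, a carbon-carbon single bond becomes a double bond and a carbon-carbon double bond becomes a single bond. The sorting looks at the changing bonds and at which of them share an atom, at nothing beyond in the molecule; the members hold up to 10 non-hydrogen atoms.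

The reactant is an open chain, an enol and a ketone joined through C1. C1 is a stereocentre and bears a hydrogen, an amino group, the ketone carbon C3 and the enol carbon C5. C3 carries its carbonyl oxygen and a methyl group, which makes up the acetyl group. C5 carries a hydroxyl group and is double-bonded to C9. C9 bears a hydrogen and a methyl group, and that methyl stands cis to C1 across the double bond. In the step, C1-C3 breaks and C3-C9 forms: the acetyl group passes from C1 to C9. C1-C5 rises to a double bond and C5-C9 drops to a single bond. The product is a new enol, again an open chain. Its stereocentre is now C9, bearing the acetyl group, its methyl group and a hydrogen. C1 is now an alkene carbon with its amino group and a hydrogen, and the amino group stands cis to C9 across the new double bond.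

In this class one molecule passes through the saddle point; its barriers here are measured from the minimum at the reactant end of the path, at B3LYP-D3(BJ)/def2-SVP, on that level's own geometries and harmonic frequencies, the gas ideal at 1 atm, 298.15 K. A free energy of activation holds more than the electronic barrier: the changes in zero-point energy and thermal enthalpy, and the entropy change times minus the temperature. This step's barrier goes from 50.8 kcal/mol in electronic energy to 51.5 kcal/mol in free energy: by +0.7 kcal/mol. Four in five of 812 counted steps of the class show a correction from -3.8 kcal/mol to -0.1 kcal/mol, median -2.1 kcal/mol; this step's correction lies over that range. For a further step of the class: its electronic barrier less 2.1 kcal/mol, margin 2.0 kcal/mol: enough in at least four of five counted steps. Applied here the rule yields 48.7 kcal/mol, the calculation 51.5 kcal/mol; that leaves 2.8 kcal/mol, which is outside the margin.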